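`COC[C:3]1([C:4](=O)[N:2]=[N+:8]=[N-:1])CCC1`

C3 carries a methoxymethyl group and the carbonyl carbon C4, and C4 carries an oxygen by a double bond and the azide chain N2, N8, N1, in the reaction as drawn: `COC[C:3]1([C:4](=O)[N:2]=[N+:8]=[N-:1])CCC1>>COC[C:3]1([N:2]=[C:4]=O)CCC1.[N:8]#[N:1]`. The step drawn here, read from left to right, is a Curtius rearrangement.

What is each molecule? On the left stands one molecule, the carbonyl azide `COC[C:3]1([C:4](=O)[N:2]=[N+:8]=[N-:1])CCC1`. Its ring has four carbon atoms, three of them methylene carbons. C3 bears no hydrogen: its four bonds go to two ring carbons, to the methylene of the methoxymethyl group and to C4. In the azide chain, N8 bears the formal positive charge and N1 the formal negative charge. On the right stand two molecules, the isocyanate `COCC1(N=C=O)CCC1` and dinitrogen `N#N`.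

Which bonds are new and which are gone? C3-N2 is the new bond, and it joins the ring carbon to the nitrogen that stood on C4. C3-C4 breaks, and N2-N8 breaks.

Which other bonds differ as drawn? C4-N2 rises to a double bond, and C4 now stands between N2 and the oxygen, with a double bond to each. N8-N1, a double bond on the left, is a triple bond on the right.

Both levels are run on one set of geometries, from B3LYP-D3(BJ)/def2-SVP; each reaction energy is taken between the separate, relaxed molecules of the two sides; the comparison is of electronic energies in the gas phase. From B3LYP-D3(BJ)/def2-SVP to B3LYP-D3(BJ)/def2-TZVP this step's reaction energy goes from -46.3 kcal/mol to -52.1 kcal/mol: a shift of -5.8 kcal/mol. Among the 224 steps counted for this class, the shift has its median at -4.8 kcal/mol; -5.4 kcal/mol to -4.5 kcal/mol holds eight of ten; among those counted, this step lies under that span. For a further step of this class, take 4.8 kcal/mol off the value at B3LYP-D3(BJ)/def2-SVP, and the result estimates that step's reaction energy at B3LYP-D3(BJ)/def2-TZVP, usually to within 0.6 kcal/mol (how far that span reaches from its median); the margin tells how well the one level can stand in for the other in this class, not how accurate either is. Worked on this step, -46.3 kcal/mol less 4.8 kcal/mol makes -51.1 kcal/mol; at B3LYP-D3(BJ)/def2-TZVP the calculation gives -52.1 kcal/mol, 1.0 kcal/mol away, outside the margin.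

How often such an estimate holds was counted on some computed cases of the class; for further cases it may hold less often.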